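Which bonds have to be made and broken, atom by atom, in `CCCc1ccc[n:3][c:4]1[N:7]=[N+:5]=[N-:6]>>CCCc1ccc[n:3]2[c:4]1[n:7][n:5][n:6]2`?

As drawn, from left to right, this step is an azide-tetrazole ring closure.

One bond is new on the product side: N3-N6. C4-N7, drawn as a single bond on the reactant side, gains double-bond character on the product side. Of the bonds in the reactant, the drawing marks none as gone.

What stands at these atoms in the reactant? The molecule is a pyridine with an azide group and a propyl group on neighbouring ring carbons. N3 is the ring nitrogen, and it bears no substituent. C4 is the ring carbon that carries the azide chain, attached through N7. N5 is the middle nitrogen of that chain, with a formal plus charge, and N6 is its end, with a formal minus charge. The propyl group stands on the ring carbon next to C4 on the side away from N3.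

What does the product look like? It is a single molecule of two fused rings, one six-membered and one five-membered, and it carries no formal charges. The new ring runs through N3, C4, N7, N5 and N6, and N3 and C4 belong to both rings. N3 now has N6 as a third neighbour, and the azide chain has become part of the ring.

The two reaction energies told here are taken between the reactant and the product, each at its lowest located minimum, as the product side's energy less the reactant side's; the level is B3LYP-D3(BJ)/def2-SVP in the gas phase, for geometries and harmonic frequencies too; the class is one in which one molecule becomes another.

The electronic reaction energy of this step, -0.4 kcal/mol, becomes 0.6 kcal/mol with zero-point energy: the correction amounts to +1.0 kcal/mol.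

The correction is a change in zero-point energy, the energy that every vibration keeps even at absolute zero: no molecule is gained or lost here, so the correction reflects stiffer or softer vibrations, not more or fewer of them.

Class aside, over 14,077 computed steps in which one molecule becomes another, none larger than 26 non-hydrogen atoms, the middle one of the corrections is 0.0 kcal/mol; four in five stay between -0.9 kcal/mol and +1.8 kcal/mol; for any such step of a class not counted here the electronic reaction energy stands as the estimate; margin 1.8 kcal/mol.

Set apart as this class, 401 counted steps show a median correction of +1.0 kcal/mol, with +0.9 kcal/mol to +1.7 kcal/mol for four in five; this step lies inside that range.

Knowing the class sharpens the estimate: add 1.0 kcal/mol to the electronic reaction energy of a further step to reach the one with zero-point energy, margin 0.7 kcal/mol, as far as that range reaches from the median; the two margins come from how far the corrections scatter; the error of the level itself is in neither.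

Worked on this step, the rule by the count of molecules keeps -0.4 kcal/mol; computed: 0.6 kcal/mol; 1.0 kcal/mol apart, inside the count's margin of 1.8 kcal/mol.

With the class's median, -0.4 kcal/mol plus 1.0 kcal/mol, the estimate for this step, 0.6 kcal/mol, meets the computed value to the tenth; the nearer estimate is the class's. This step's electronic reaction energy is better taken from ωB97M-V/def2-TZVP, which on the same geometries gives -6.2 kcal/mol. With zero-point energy that makes -5.2 kcal/mol, which is downhill, not uphill.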